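What did the forecaster think on seeing `COC(=O)[C@@:5]12[C@H]([Se]C)C[C@@H:3]([CH:1]=[N:9]1)[N:2]=[N:7]2>>COC(=O)[C:5]1=[N:9][CH:1]=[CH:3]C[C@H]1[Se]C.[N:2]#[N:7]`? The forecaster thought of the bridging azo unit leaving as dinitrogen. As drawn, from left to right, this step is a retro-Diels-Alder loss of dinitrogen from the bicyclic adduct of an azine and an alkene. Before anything is estimated, what do the drawn structures fix? C5 is a quaternary bridgehead: it carries the ester group and is bonded to N7, to N9 and to the carbon bearing the methylselanyl group. C3 is the other bridgehead, with one hydrogen, and is bonded to N2, to C1 and to a methylene carbon. The bonds C5-N7 and N2-C3 break, and N2 and N7 leave as one molecule, in which N2-N7 rises to a triple bond. In the ring that stays behind, C5-N9 rises to a double bond, C3-C1 rises to a double bond, and C1-N9 drops to a single bond.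

What can be said from this alone? The forecaster reasoned that both bonds would break in the same transition state. It expected a strongly downhill step because dinitrogen is extremely stable, and it concluded that the transition state should sit early. Are the two bridgeheads equivalent? The forecaster argued that they should differ. It reasoned that radical or cationic character developing at C5 would spread onto the ester carbonyl and the incipient imine, though it was partly mistaken: an ester is an acceptor, and stabilises an adjacent radical but not a cation. On that premise, it thought that C3 would be less able to stabilise charge or spin, having only a hydrogen. The forecaster expected C5-N7 to be noticeably longer than N2-C3 at the transition state. And how high should the climb be? The forecaster reasoned that a concerted path should be orbitally allowed, and that the ester and the conjugated imine should lower the barrier somewhat further. The forecaster inferred a single value for the electronic barrier from these thoughts.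

To test any of this, one has to know where the two breaking bonds begin. The calculation starts from a C5-N7 distance of 1.51 Å at the reactant end of the path and an N2-C3 distance of 1.51 Å. Where do they stand at the saddle point? The optimised structure has a C5-N7 distance of 1.79 Å at the transition state, and the forecast of 2.20 Å for C5-N7 proved 0.41 Å too long. The partner bond shows an N2-C3 distance of 1.85 Å, and the forecast of 1.95 Å for N2-C3 proved 0.10 Å too long, which counts as a hit. Set side by side, C5-N7 at the transition state, 1.79 Å, is shorter than N2-C3, 1.85 Å. The guess that C5-N7 would be the longer bond did not hold.

A distance says where the atoms stand; how much bonding remains there is a separate question. Charges are IAO charges and bond orders are Wiberg bond orders in the IAO basis, at B3LYP-D3(BJ)/def2-SVP. The saddle point has C5-N7 with a bond order of 0.58 at the transition state and N2-C3 with a bond order of 0.56. What of the bridge? It carries N7-N2 with a bond order of 2.33. And the ring? It holds C5-N9 with a bond order of 1.25, C3-C1 with a bond order of 1.25 and C1-N9 with a bond order of 1.57.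

How far has the change gone by this point? C5-N7 has made 38% of its change in bond order, and N2-C3 has made 40% of its change in bond order. At the transition state, N2-C3 and C5-N7 are about equally far along. The two breaking bonds have made 39% of their change in bond order on average at the transition state. Is there any halt along the way? The path runs in one stage. The blind forecast that the transition state would be early holds: this is an early transition state.

Only the energies remain to be asked for. The setting, unless another is named: electronic energy, B3LYP-D3(BJ)/def2-TZVP//B3LYP-D3(BJ)/def2-SVP, the gas phase, with a barrier measured from the minimum at the reactant end of the path. What does the whole step give back? Between its two ends the calculation has a reaction energy of -46.1 kcal/mol at B3LYP-D3(BJ)/def2-TZVP//B3LYP-D3(BJ)/def2-SVP in the gas phase, in electronic energy, between the minima at the two ends of the path. And what stands in the way of it? The climb comes out as a 6.8 kcal/mol barrier at B3LYP-D3(BJ)/def2-TZVP//B3LYP-D3(BJ)/def2-SVP in the gas phase, in electronic energy, above the minimum at the reactant end of the path. The blind forecast of 27.0 kcal/mol for the barrier in electronic energy above the minimum at the reactant end of the path at B3LYP-D3(BJ)/def2-TZVP//B3LYP-D3(BJ)/def2-SVP in the gas phase proved 20.2 kcal/mol too high.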